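`[CH:8]#[N+:6][O-:2].CC(=O)O[C:3]1=[CH:7]CCCC1>>CC(=O)O[C@@:3]12CCCC[C@@H:7]1[CH:8]=[N:6][O:2]2`

`[CH:8]#[N+:6][O-:2].CO[C:3]1=[CH:7]CCCC1>>CO[C@:3]12CCCC[C@H:7]1[CH:8]=[N:6][O:2]2`

One class holds both reactions shown: taken from left to right as drawn, either one is a 1,3-dipolar cycloaddition of a nitrile oxide to an alkene.

Same in both: the nitrile oxide `[CH:8]#[N+:6][O-:2]` stands on the left-hand side, with one hydrogen on C8, C8-N6 drawn as a triple bond, a formal plus charge on N6 and a formal minus charge on O2. Its partner is a ring of six carbons with a C3-C7 double bond, and C7 carries one hydrogen. That partner is `CC(=O)O[C:3]1=[CH:7]CCCC1` in the acetoxy member and `CO[C:3]1=[CH:7]CCCC1` in the methoxy member. The right-hand side is one molecule: `CC(=O)O[C@@:3]12CCCC[C@@H:7]1[CH:8]=[N:6][O:2]2` for the acetoxy member, `CO[C@:3]12CCCC[C@H:7]1[CH:8]=[N:6][O:2]2` for the methoxy member. Two new bonds appear, as C8-C7 forms and O2-C3 forms. C7-C3 drops to a single bond, C8-N6 is drawn double on the right, and both formal charges are gone. No bond is drawn as broken outright. The new ring has five atoms, C3, C7, C8, N6 and O2, and shares C3-C7 with the carbon ring. The one changed group is the acetoxy group in the acetoxy member and the methoxy group in the methoxy member. On both sides its oxygen is bonded directly to C3, an atom whose bonds change. On the right, C3 carries that oxygen and O2. Beyond that oxygen, the acetoxy group has an acetyl unit and the methoxy group a methyl.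

The structures of reactants and products were optimised once, at B3LYP-D3(BJ)/def2-SVP, and both levels use them; one definition serves both members: right-hand side less left-hand side, taken between the separate, relaxed molecules of the two sides; the reaction energies compared are electronic ones, for the gas phase; which member has the lower, that is the more negative, reaction energy is said only for differences above 1.0 kcal/mol. Taken at B3LYP/def2-SVP, the reaction energy is -40.0 kcal/mol in the acetoxy member's case and -38.0 kcal/mol in the methoxy member's; the difference comes to 2.0 kcal/mol, and the lower value belongs to the acetoxy member. The acetoxy member's reaction energy at B3LYP-D3(BJ)/def2-SVP amounts to -46.7 kcal/mol, the methoxy member's to -44.3 kcal/mol: the acetoxy member is lower in reaction energy by 2.4 kcal/mol. The difference, the methoxy member's reaction energy less the acetoxy member's, is itself a reaction energy: that of a formal exchange, the methoxy member's reaction run forwards and the acetoxy member's run backwards. From B3LYP/def2-SVP to B3LYP-D3(BJ)/def2-SVP, -6.7 kcal/mol is the shift of the acetoxy member's reaction energy and -6.3 kcal/mol that of the methoxy member's; the difference between the two changes by 0.4 kcal/mol, from +2.0 kcal/mol to +2.4 kcal/mol. In this class, where 865 pairs of 961 reactions are counted, the median shift of a reaction energy is 7.4 kcal/mol in size, the median change of a difference 0.6 kcal/mol; eight in ten differences change by 1.3 kcal/mol or less; a lower member is named at B3LYP/def2-SVP in 597 pairs; at B3LYP-D3(BJ)/def2-SVP that member stays lower in 528, gives way in 8, and the call is too close in 61; this pair was itself counted. Given a further pair from this class, the difference at B3LYP/def2-SVP serves as the estimate at B3LYP-D3(BJ)/def2-SVP, to within 1.3 kcal/mol eight times out of ten; the ranking is kept in 528 of 597 ranked pairs; for a single reaction energy the median shift is 7.4 kcal/mol, two times the difference's 0.6 kcal/mol or more; the 1.3 kcal/mol reflects how the differences scatter, not how accurate either level is. Carried over unchanged, this pair's difference would be off by 0.4 kcal/mol, within the 1.3 kcal/mol allowed; and the acetoxy member keeps the lower reaction energy from B3LYP/def2-SVP to B3LYP-D3(BJ)/def2-SVP.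

How often such an estimate holds was counted on some computed cases of the class; for further cases it may hold less often.

The reaction energies are better taken from ωB97M-V/def2-TZVP, which on the same geometries gives -54.1 kcal/mol for the acetoxy member and -51.8 kcal/mol for the methoxy member.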